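`C/[N:7]=[N+:5](\C)[N-:3]C(=O)CC#N.N#CC[C:1]#[CH:2]`

Start with the bonds you have to make: N7-C1 and N3-C2, in `C/[N:7]=[N+:5](\C)[N-:3]C(=O)CC#N.N#CC[C:1]#[CH:2]>>C[N:7]1[N:5](C)[N:3](C(=O)CC#N)[CH:2]=[C:1]1CC#N`. None of the drawn bonds has to break outright.

Now read the partners with me. The azimine `C/[N:7]=[N+:5](\C)[N-:3]C(=O)CC#N` is a chain of three nitrogens. N7 carries a methyl group and is drawn double to N5; N5 carries a second methyl group and the formal positive charge; N3 carries the formal negative charge and an acyl group, whose carbonyl carbon leads on through a methylene group to a cyano group. In the alkyne `[CH:2]#[C:1]CC#N`, C1 and C2 are joined by the triple bond; C2 carries a hydrogen, and C1 carries a cyanomethyl group.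

Put your pencil on the drawing: N7 goes to C1, the carbon with the cyanomethyl group, and N3 goes to C2, the carbon with the hydrogen. Walk round what you have drawn: N7, N5, N3, C2, C1, and back to N7. The product `C[N:7]1[C:1](CC#N)=[CH:2][N:3](C(=O)CC#N)[N:5]1C` has a five-membered ring, and you will see that neither formal charge remains in it. Both cyano groups and the carbonyl group are the same on the two sides of the arrow. N7-N5 drops to a single bond. C1-C2, triple in the alkyne, is double in the product. N5-N3 is drawn single on both sides of the arrow.

The step drawn here, read from left to right, is a 1,3-dipolar cycloaddition of an azimine to an alkyne.

Now you want numbers. For these, unless something else is named, an energy here is an electronic energy at B3LYP-D3(BJ)/def2-SVP in the gas phase, and a barrier is counted from the complex of the two partners. For the bonds themselves, bond orders are Wiberg bond orders in the IAO basis.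

Keep your eye on N7-C1 and N3-C2 as you move along the path: 25% into the stretch of the path in which the bonds change, the electronic energy at B3LYP-D3(BJ)/def2-SVP in the gas phase stands at 14.7 kcal/mol above the complex of the two partners; N7-C1 is 2.35 Å long (bond order 0.17), N3-C2 is 2.28 Å long (0.17).

Where does the transition state lie? The transition state lies at 42% of the stretch of the path in which the bonds change. And how far have the bond changes come there? Judged by how far the bond changes have come, the transition state is early. How high does it stand? The calculation gives a barrier of 17.3 kcal/mol in electronic energy above the complex of the two partners at B3LYP-D3(BJ)/def2-SVP in the gas phase. Right beside that stands a barrier of 20.1 kcal/mol in electronic energy above the complex of the two partners at ωB97M-V/def2-TZVP//B3LYP-D3(BJ)/def2-SVP in the gas phase. The path runs in one stage.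

Now look at N3-C2 and N7-C1 once more: 98% into the stretch of the path in which the bonds change, the electronic energy at B3LYP-D3(BJ)/def2-SVP in the gas phase stands at 30.8 kcal/mol below the complex of the two partners; N7-C1 is 1.50 Å long (bond order 1.03), N3-C2 is 1.50 Å long (0.95). At 98% of that stretch the path is not yet at its end: the energy there lies 16.7 kcal/mol above the minimum at the product end of the path. The step comes out with a reaction energy of -47.5 kcal/mol in electronic energy between the minima at the two ends of the path at B3LYP-D3(BJ)/def2-SVP in the gas phase.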